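Question: for the addition of `COC(=O)[C:2](C#N)=[N+:3]=[N-:8]` to `[CH2:9]=[CH:1]C(=O)OC`, which bonds change, and what barrier does each level of theory assign to the one saddle point?

Answer. Two bonds have to be made: C2-C9 forms, and N8-C1 forms. No bond of the drawn structures is broken outright. C2-N3 drops to a single bond, and C9-C1 drops to a single bond as well. The labelled equation is `COC(=O)[C:2](C#N)=[N+:3]=[N-:8].COC(=O)[CH:1]=[CH2:9]>>COC(=O)[C@@:2]1(C#N)[N:3]=[N:8][C@H:1](C(=O)OC)[CH2:9]1`. In the diazo compound, C2 carries a methyl ester group and a cyano group, and N8 is the terminal nitrogen with the formal negative charge. In the acrylate, C1 carries the ester group and C9 is the methylene end. So the substituted carbon of the diazo compound is joined to the methylene end, and the terminal nitrogen to the ester-bearing carbon. The product `COC(=O)[C@@H]1C[C@@](C#N)(C(=O)OC)N=N1` holds a ring of three carbons and two nitrogens. At the saddle point the reacting atoms form a ring of five atoms.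

The saddle point and the minima on both sides were optimised at B3LYP-D3(BJ)/def2-SVP; every other level is a single point on those geometries. How high is the barrier at the geometry's own level, and what does each of the other levels give for it? On the convention, what follows is electronic energy at B3LYP-D3(BJ)/def2-SVP in the gas phase wherever nothing else is named, with each barrier counted from the separated molecules.

For the approach of the two molecules, the barrier in electronic energy above the separated molecules in the gas phase, always with the saddle point and the minima on both sides as optimised at B3LYP-D3(BJ)/def2-SVP, comes to 13.7 kcal/mol at B3LYP-D3(BJ)/def2-SVP, 12.0 kcal/mol at B3LYP-D3(BJ)/6-31G(d), 16.5 kcal/mol at B3LYP-D3(BJ)/def2-TZVP, 18.2 kcal/mol at ωB97X-D/6-311+G(d,p) and 20.4 kcal/mol at ωB97X-D/def2-TZVP.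

The reaction energy comes next. The geometry's own level yields a reaction energy of -21.2 kcal/mol in electronic energy between the separate, relaxed molecules of the two sides at B3LYP-D3(BJ)/def2-SVP in the gas phase. The single points start with a reaction energy of -24.8 kcal/mol in electronic energy between the separate, relaxed molecules of the two sides at B3LYP-D3(BJ)/6-31G(d)//B3LYP-D3(BJ)/def2-SVP in the gas phase. Then comes a reaction energy of -16.7 kcal/mol in electronic energy between the separate, relaxed molecules of the two sides at B3LYP-D3(BJ)/def2-TZVP//B3LYP-D3(BJ)/def2-SVP in the gas phase. With the other functional the result is a reaction energy of -26.0 kcal/mol in electronic energy between the separate, relaxed molecules of the two sides at ωB97X-D/6-311+G(d,p)//B3LYP-D3(BJ)/def2-SVP in the gas phase. The final entry is a reaction energy of -23.4 kcal/mol in electronic energy between the separate, relaxed molecules of the two sides at ωB97X-D/def2-TZVP//B3LYP-D3(BJ)/def2-SVP in the gas phase.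

Now the shifts of the barrier, in the same order of levels. Set against B3LYP-D3(BJ)/def2-SVP, B3LYP-D3(BJ)/6-31G(d)//B3LYP-D3(BJ)/def2-SVP lowers the barrier, counted from the separated molecules, by 1.7 kcal/mol, both in electronic energy in the gas phase. Set against B3LYP-D3(BJ)/def2-SVP, B3LYP-D3(BJ)/def2-TZVP//B3LYP-D3(BJ)/def2-SVP raises the barrier, counted from the separated molecules, by 2.8 kcal/mol, both in electronic energy in the gas phase. Set against B3LYP-D3(BJ)/def2-SVP, ωB97X-D/6-311+G(d,p)//B3LYP-D3(BJ)/def2-SVP raises the barrier, counted from the separated molecules, by 4.4 kcal/mol, both in electronic energy in the gas phase. Set against B3LYP-D3(BJ)/def2-SVP, ωB97X-D/def2-TZVP//B3LYP-D3(BJ)/def2-SVP raises the barrier, counted from the separated molecules, by 6.6 kcal/mol, both in electronic energy in the gas phase.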